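The ring of `COc1ccc([C:3]2=[CH:7][C@H:8](C)[S:6](=O)(=O)[CH2:1]2)cc1` has five members. Its sulfur, S6, carries two oxygens and links two carbons: C1, a methylene carbon, and C8, a stereocentre that bears a methyl group and one hydrogen. C3 stands next to C1 and carries the aryl ring with its para methoxy group. C7, with one hydrogen, is joined to C8 and has a double bond to C3.

The labelled reaction is `COc1ccc([C:3]2=[CH:7][C@H:8](C)[S:6](=O)(=O)[CH2:1]2)cc1>>COc1ccc([C:3](/[CH:7]=[CH:8]/C)=[CH2:1])cc1.O=[S:6]=O`. Reading the two sides against each other, C8-S6 and C1-S6 break, which sets the sulfur free with both its oxygens as `O=S=O`. C7-C3 drops to a single bond, while C8-C7 and C3-C1 each rise to a double bond. In `[CH2:1]=[C:3](/[CH:7]=[CH:8]/C)c1ccc(OC)cc1` the methyl group is still on C8 and the aryl ring is still on C3. The step drawn here, read from left to right, is a cheletropic loss of sulfur dioxide from a 3-sulfolene to a diene.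

How high is the barrier of this step? What energy separates the two sides of the equation? How far do these two numbers differ from one level of theory to another?

The saddle point and the minima on both sides were optimised at one level, B3LYP-D3(BJ)/def2-SVP, and each other level named below is a single point on those geometries. The level is B3LYP-D3(BJ)/def2-SVP in the gas phase and the energies are given in electronic energy, unless something else is named; a barrier is counted from the reactant at its lowest located minimum. For the step as drawn, the calculation arrives at a barrier in electronic energy above the reactant at its lowest located minimum at B3LYP-D3(BJ)/def2-SVP in the gas phase that comes to 19.6 kcal/mol. Across the whole equation there stands an 11.1 kcal/mol reaction energy in electronic energy between the separate, relaxed molecules of the two sides at B3LYP-D3(BJ)/def2-SVP in the gas phase.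

Take first the level with the same basis set. On those geometries the step comes out with a barrier in electronic energy above the reactant at its lowest located minimum at B3LYP/def2-SVP//B3LYP-D3(BJ)/def2-SVP in the gas phase that comes to 19.4 kcal/mol. The equation as a whole comes out with a 3.7 kcal/mol reaction energy in electronic energy between the separate, relaxed molecules of the two sides at B3LYP/def2-SVP//B3LYP-D3(BJ)/def2-SVP in the gas phase. Going from B3LYP-D3(BJ)/def2-SVP to B3LYP/def2-SVP//B3LYP-D3(BJ)/def2-SVP, in electronic energy in the gas phase, moves the barrier, counted from the reactant at its lowest located minimum, by 0.2 kcal/mol, which counts as about the same.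

The two remaining levels carry other functional names and other basis sets. What does the first of them make of the step? On those geometries the step comes out with a barrier in electronic energy above the reactant at its lowest located minimum at M06-2X/6-31G(d)//B3LYP-D3(BJ)/def2-SVP in the gas phase that comes to 29.6 kcal/mol. The equation as a whole comes out with an 18.0 kcal/mol reaction energy in electronic energy between the separate, relaxed molecules of the two sides at M06-2X/6-31G(d)//B3LYP-D3(BJ)/def2-SVP in the gas phase. Going from B3LYP-D3(BJ)/def2-SVP to M06-2X/6-31G(d)//B3LYP-D3(BJ)/def2-SVP, in electronic energy in the gas phase, raises the barrier, counted from the reactant at its lowest located minimum, by 10.0 kcal/mol.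

And what does the other one make of the step? On those geometries the step comes out with a barrier in electronic energy above the reactant at its lowest located minimum at ωB97X-D/6-311+G(d,p)//B3LYP-D3(BJ)/def2-SVP in the gas phase that comes to 27.4 kcal/mol. The equation as a whole comes out with a 14.0 kcal/mol reaction energy in electronic energy between the separate, relaxed molecules of the two sides at ωB97X-D/6-311+G(d,p)//B3LYP-D3(BJ)/def2-SVP in the gas phase. Going from B3LYP-D3(BJ)/def2-SVP to ωB97X-D/6-311+G(d,p)//B3LYP-D3(BJ)/def2-SVP, in electronic energy in the gas phase, raises the barrier, counted from the reactant at its lowest located minimum, by 7.9 kcal/mol.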